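I start with what is drawn. The diene is `CCC[C:3]([CH:4]=[CH2:1])=[CH2:5]`. The propyl group sits on C3. C3 also carries the methylene end C5 and is joined to C4, and C4 carries the other methylene end, C1. The aldehyde is `FC[CH:2]=[O:7]`. Its carbonyl carbon C2 bears the fluoromethyl group and is double-bonded to O7.

Two new bonds must close a ring. I see two ways to pair the ends. On the para paths C1-C2 and C5-O7 form, as in `CCC[C:3]([CH:4]=[CH2:1])=[CH2:5].FC[CH:2]=[O:7]>>CCC[C:3]1=[CH:4][CH2:1][C@H:2](CF)[O:7][CH2:5]1`. On the meta paths C5-C2 and C1-O7 form, as in `CCC[C:3]([CH:4]=[CH2:1])=[CH2:5].FC[CH:2]=[O:7]>>CCC[C:3]1=[CH:4][CH2:1][O:7][C@@H:2](CF)[CH2:5]1`. Each pairing comes in an endo and an exo form. That gives me four paths. In all four, C2-O7 drops to a single bond, C3-C4 rises to a double bond, and C1-C4 and C3-C5 drop to single bonds. At each transition state the reacting atoms form a ring of six atoms.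

What would one expect from the structures alone? An alkyl group on C3 usually makes C5 the more electron-rich end, but the forecaster reasoned, probably mistakenly, that the propyl group would push electron density toward C1. It reasoned that C1 should then pair with C2, and it expected O7 to close onto C5. The forecaster judged that the para pairing would keep C2 away from the propyl group. The forecaster expected that both para paths would lie below both meta paths. The forecaster thought that the fluoromethyl group would act like a small alkyl group with no pi system. It expected that the exo path would lie slightly below the endo path in each pair.

The level is ωB97M-V/def2-TZVP//B3LYP-D3(BJ)/def2-SVP in the gas phase, the energies are given in electronic energy and a barrier is counted from the separated molecules, unless something else is named. As for the four barriers, the blind forecast that the barriers would rise in the order the exo para path, the endo para path, the exo meta path and the endo meta path does not hold: in rising order of the barrier in electronic energy above the separated molecules at ωB97M-V/def2-TZVP//B3LYP-D3(BJ)/def2-SVP in the gas phase: the endo meta path, 19.8 kcal/mol; the exo meta path, 21.4 kcal/mol, and the endo para path, 21.8 kcal/mol, about the same; the exo para path, 23.3 kcal/mol.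

I set the meta pair side by side. The endo meta path is favoured over the exo meta path, of the paths computed. For the gap, the barrier in electronic energy above the separated molecules at ωB97M-V/def2-TZVP//B3LYP-D3(BJ)/def2-SVP in the gas phase of the endo meta path lies 1.6 kcal/mol below that of the exo meta path. I bring in the para pair now. The barrier in electronic energy above the separated molecules at ωB97M-V/def2-TZVP//B3LYP-D3(BJ)/def2-SVP in the gas phase of the endo meta path lies 2.0 kcal/mol below that of the endo para path. The barrier in electronic energy above the separated molecules at ωB97M-V/def2-TZVP//B3LYP-D3(BJ)/def2-SVP in the gas phase of the endo meta path lies 3.5 kcal/mol below that of the exo para path.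

Now the transition states. Bond orders are Wiberg bond orders in the IAO basis, at B3LYP-D3(BJ)/def2-SVP. I take the endo meta path. C5-C2 has covered 48% of the way to its product bond order at the transition state of the endo meta path, and C1-O7 has covered 32% of the way to its product bond order. C5-C2 is further along than C1-O7 at the transition state of the endo meta path. I note a synchronicity of 0.80 at the transition state of the endo meta path. The transition state of the endo meta path is early.

I turn to the exo meta path. C5-C2 has covered 47% of the way to its product bond order at the transition state of the exo meta path, and C1-O7 has covered 32% of the way to its product bond order. I note a synchronicity of 0.82 at the transition state of the exo meta path. The transition state of the exo meta path is early.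

Then the endo para path. C1-C2 has covered 48% of the way to its product bond order at the transition state of the endo para path, and C5-O7 has covered 34% of the way to its product bond order. Here I note a synchronicity of 0.83 at the transition state of the endo para path. The transition state of the endo para path is central.

The exo para path remains. C1-C2 has covered 48% of the way to its product bond order at the transition state of the exo para path, and C5-O7 has covered 34% of the way to its product bond order. Again I note a synchronicity of 0.82 at the transition state of the exo para path. The transition state of the exo para path is central.

What about the products? In rising order of the reaction energy in electronic energy between the separate, relaxed molecules of the two sides at ωB97M-V/def2-TZVP//B3LYP-D3(BJ)/def2-SVP in the gas phase: the endo meta path, -31.3 kcal/mol, and the exo meta path, -31.3 kcal/mol, and the endo para path, -31.1 kcal/mol, and the exo para path, -31.1 kcal/mol, about the same.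

I still want the second set of barriers. For the endo meta path I find a barrier on the endo meta path of 13.4 kcal/mol in electronic energy above the separated molecules at B3LYP-D3(BJ)/def2-SVP in the gas phase. The exo meta path shows a barrier on the exo meta path of 14.7 kcal/mol in electronic energy above the separated molecules at B3LYP-D3(BJ)/def2-SVP in the gas phase. The endo para path has a barrier on the endo para path of 14.2 kcal/mol in electronic energy above the separated molecules at B3LYP-D3(BJ)/def2-SVP in the gas phase. The exo para path comes to a barrier on the exo para path of 15.8 kcal/mol in electronic energy above the separated molecules at B3LYP-D3(BJ)/def2-SVP in the gas phase.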